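`C[CH:8]=[O:6].C[C:3](C)=[CH:7]N`

Which changes at C7-C8, C3-O6, C3-C7 and C8-O6 make up the step `C[CH:8]=[O:6].C[C:3](C)=[CH:7]N>>C[CH:8]1[O:6][C:3](C)(C)[CH:7]1N`, and what barrier does the step have? The bonds that change in this step: a carbon-carbon bond forms, a carbon-oxygen bond forms, a carbon-carbon double bond becomes a single bond and a carbon-oxygen double bond becomes a single bond; the members of its class, steps that start from two molecules, drawn from a public data set and recomputed here, share this pattern. Of a structure only the changing bonds, and which of them have an atom in common, decide on membership; 10 non-hydrogen atoms is the largest member's size. One molecule is acetaldehyde, `C[CH:8]=[O:6]`: C8 carries a methyl group and a hydrogen, and O6 is its carbonyl oxygen, bonded to C8 alone. The other is an enamine, `C[C:3](C)=[CH:7]N`: its double bond joins C3, which carries two methyl groups, to C7, which carries a hydrogen and the amino group. Each of the four reacting atoms is an end of a double bond as drawn: C3 and C7 of the carbon-carbon one, C8 and O6 of the carbon-oxygen one. C7-C8 forms between the carbon with the amino group and the carbonyl carbon, and C3-O6 forms between the carbon with the two methyl groups and the carbonyl oxygen. C3-C7 drops to a single bond, and C8-O6 drops to a single bond. The product `C[CH:8]1[O:6][C:3](C)(C)[CH:7]1N` is an oxetane: the two new bonds close a four-membered ring of one oxygen and three carbons. In it C3 now bears O6 beside its two methyl groups, C7 bears C8 beside its amino group, and O6 is bonded to both C3 and C8. Geometries from B3LYP-D3(BJ)/def2-SVP; on them electronic energies in the gas phase, barriers from the separated molecules. At B3LYP/def2-SVP this step's barrier is 54.7 kcal/mol, at B3LYP-D3(BJ)/def2-SVP 48.1 kcal/mol: a move by -6.6 kcal/mol. Its class, 193 steps computed alike, has a median of -5.7 kcal/mol for that change, with eight of ten from -7.1 kcal/mol to -4.8 kcal/mol: this step lies inside that span. For a next step of this class computed alike, add the class's median to its barrier at B3LYP/def2-SVP and allow 1.4 kcal/mol either way for the barrier at B3LYP-D3(BJ)/def2-SVP: of the steps counted, eight of ten or more bear that out. This step itself: 54.7 kcal/mol at B3LYP/def2-SVP against 48.1 kcal/mol at B3LYP-D3(BJ)/def2-SVP, 6.6 kcal/mol apart; with the median added 49.0 kcal/mol, 0.9 kcal/mol apart: within the allowance. This step belongs to the 193 steps counted.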